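B: How high is the barrier for this step?

A: Take the structures as drawn: `C(C)(N[C@H]([C@H](C(=O)O[C@@H]1[C@@]2([C@]34C[C:3](=[CH2:6])c5c([C@@]4(O3)[C@@H](C2(C)C)C1)cccc5)C)O)c1ccccc1)=O.C1C[CH:5]CCC1>>C1[CH:5]([CH2:6][C:3]2c3ccccc3[C@@]34O[C@@]4(C2)[C@]2(C)C(C)(C)[C@H]3C[C@@H]2OC(=O)[C@@H]([C@@H](NC(C)=O)c2ccccc2)O)CCCC1`.

A: The drawing shows an addition of a carbon radical at the unsubstituted end of a vinyl arene.

B: Which bonds have to change?

A: One bond forms, C6-C5. Nothing breaks; C6-C3 turns into a single bond.

B: What sits on the reacting atoms?

A: C6 is a methylene carbon with two hydrogens, and its one carbon neighbour is C3. C3 is bonded to the fused benzene ring and to a ring methylene. C5 is the radical carbon of the cyclohexyl radical, with one hydrogen and two ring neighbours. In the product, C3 carries the unpaired electron, and C6 links it to the cyclohexane ring.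

B: And the ester side chain?

A: As drawn, its oxygen is bonded to a different ring carbon, neither C3 nor C6.

B: How far apart are C5 and C6 at the saddle, and has the double bond stretched there?

A: The optimised structure has C6-C5 measuring 2.36 Å at the transition state and C6-C3 at 1.35 Å at the saddle.

B: And on either side of it?

A: The computation yields C6-C3 of length 1.33 Å at the path's start. Opposite stand C6-C3 at 1.50 Å at the path's product end and C6-C5 at 1.54 Å at the product end.

B: Back to my question, then. What does the climb cost?

A: Here values are gas-phase electronic energy, counted from the two partners' complex. The source of both geometries and energies is a neural network potential named OrbMol v2. The calculation shows a barrier of 4.3 kcal/mol. A single arrangement and conformer of the partners was followed, and a lower one is not ruled out.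

B: And where does the step finish?

A: Computed, it has a -32.1 kcal/mol reaction energy, between the minima at either end. The potential aims to copy ωB97M-V in def2-TZVPD.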